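Two bonds have to be made or broken in `N/[C:2](=[N:9]\O)[CH2:1][CH:6]=O>>N[C:2]([N:9](O)[CH:6]=O)=[CH2:1]`: C6-N9 forms and C1-C6 breaks. A class means here the same pattern of bonds that form, break or change their order, between the same elements; its members are steps of two public data sets, computed anew. The case under discussion is a small open-chain molecule, and its reactant is an amidoxime that also carries an aldehyde. C2 is the amidoxime carbon: it bears an amino group, a double bond to N9 and a single bond to C1. N9 bears a hydroxy group. C1 is a methylene carbon that links C2 to C6, and C6 is the aldehyde carbon, with one hydrogen and a double bond to oxygen. The two atoms of the new bond are separated in the reactant by C1 and C2. The bond that is lost joins C6 to the methylene carbon C1, so the aldehyde carbon exchanges a carbon neighbour for a nitrogen neighbour, keeping its hydrogen and its oxygen. Two further bonds change their order as drawn: C1-C2 rises to a double bond and C2-N9 drops to a single bond. What is new in the product is a formyl group on N9, which now bears C2, C6 and the hydroxy group, and a terminal methylene double bond at C2, which keeps its amino group. No hydrogen changes its place between the two structures, and the amino group, the hydroxy group and the carbon-oxygen double bond at C6 stand unchanged on both sides. Neither structure contains a ring. At the saddle point the reacting atoms C1, C2, N9 and C6 form a ring of four atoms. Geometries from B3LYP-D3(BJ)/def2-SVP; on them electronic energies in the gas phase, barriers from the minimum at the reactant end of the path. This step's barrier reads 44.0 kcal/mol at M06-2X/def2-TZVP and 44.6 kcal/mol at ωB97M-V/def2-TZVP, a move by +0.6 kcal/mol. Over 282 steps of the class, computed alike, that change has a median of -0.1 kcal/mol; its middle eight tenths run from -0.8 kcal/mol to +1.0 kcal/mol: this step lies inside that span. Between M06-2X/def2-TZVP and ωB97M-V/def2-TZVP the class's median move is small, -0.1 kcal/mol: on a next step of this class computed alike it is the allowance that counts: 1.1 kcal/mol around the barrier at M06-2X/def2-TZVP with the median added, as in eight of ten or more of these steps. This step's own sum, 43.9 kcal/mol, misses its barrier at ωB97M-V/def2-TZVP by 0.7 kcal/mol: within the allowance; taken as it is, the barrier at M06-2X/def2-TZVP misses that at ωB97M-V/def2-TZVP by 0.6 kcal/mol; this step is itself among the 282 steps counted.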